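`CO[C:3]1=[N:6][C@@H:4](C)[CH2:7]1`

Right, look at the drawing with me. The reactant is a four-membered ring. What sits on its atoms? C3 carries a methoxy group and is doubly bonded to N6. C4 carries a methyl group and one hydrogen, and it is bonded to N6 on one side and to C7 on the other. C7 is a plain methylene carbon, joined to C3 as well. Now here is the step: `CO[C:3]1=[N:6][C@@H:4](C)[CH2:7]1>>CO[C:3](/[N:6]=[CH:4]/C)=[CH2:7]`. As drawn, from left to right, this step is a four-electron ring opening of a 1-azetine.

What must change? You can read that off yourself. C7-C4 breaks, and the ring is gone. C7-C3 rises to a double bond, N6-C4 rises to a double bond, and C3-N6 drops to a single bond. The methoxy group stays on C3, and the methyl group stays on C4.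

The saddle point and the minima on both sides were optimised at B3LYP-D3(BJ)/def2-SVP. Every other level you meet here is a single point on those geometries. So what is open? How high is the barrier of this step? How far does that number differ from one level to the next? And where does the product lie against the reactant?

What follows is electronic energy at B3LYP-D3(BJ)/def2-SVP in the gas phase wherever nothing else is named, with each barrier counted from the reactant at its lowest located minimum. How high, then? You start from a barrier in electronic energy above the reactant at its lowest located minimum at B3LYP-D3(BJ)/def2-SVP in the gas phase that comes to 34.2 kcal/mol. Now walk through the other levels, one functional after another. The calculation then gives a barrier in electronic energy above the reactant at its lowest located minimum at B3LYP/def2-SVP//B3LYP-D3(BJ)/def2-SVP in the gas phase that comes to 34.4 kcal/mol. You go on to a barrier in electronic energy above the reactant at its lowest located minimum at M06-2X/6-31G(d)//B3LYP-D3(BJ)/def2-SVP in the gas phase that comes to 39.6 kcal/mol. Beside it stands a barrier in electronic energy above the reactant at its lowest located minimum at M06-2X/6-311+G(d,p)//B3LYP-D3(BJ)/def2-SVP in the gas phase that comes to 38.0 kcal/mol. From there you come to a barrier in electronic energy above the reactant at its lowest located minimum at ωB97X-D/def2-SVP//B3LYP-D3(BJ)/def2-SVP in the gas phase that comes to 39.9 kcal/mol. The walk ends with a barrier in electronic energy above the reactant at its lowest located minimum at ωB97M-V/def2-TZVP//B3LYP-D3(BJ)/def2-SVP in the gas phase that comes to 37.8 kcal/mol.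

Now the two sides of the step, in the same order. Your starting point is a reaction energy in electronic energy between the separate, relaxed molecules of the two sides at B3LYP-D3(BJ)/def2-SVP in the gas phase that comes to -1.4 kcal/mol. Write beside it a reaction energy in electronic energy between the separate, relaxed molecules of the two sides at B3LYP/def2-SVP//B3LYP-D3(BJ)/def2-SVP in the gas phase that comes to -1.5 kcal/mol. Then you have a reaction energy in electronic energy between the separate, relaxed molecules of the two sides at M06-2X/6-31G(d)//B3LYP-D3(BJ)/def2-SVP in the gas phase that comes to 3.6 kcal/mol. Add to your notes a reaction energy in electronic energy between the separate, relaxed molecules of the two sides at M06-2X/6-311+G(d,p)//B3LYP-D3(BJ)/def2-SVP in the gas phase that comes to 2.4 kcal/mol. The next entry is a reaction energy in electronic energy between the separate, relaxed molecules of the two sides at ωB97X-D/def2-SVP//B3LYP-D3(BJ)/def2-SVP in the gas phase that comes to 4.8 kcal/mol. Your final entry is a reaction energy in electronic energy between the separate, relaxed molecules of the two sides at ωB97M-V/def2-TZVP//B3LYP-D3(BJ)/def2-SVP in the gas phase that comes to 3.8 kcal/mol.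

And how far does each barrier stand from the one you started with? Take the dispersion term to begin with: at B3LYP-D3(BJ)/def2-SVP, in electronic energy, the D3(BJ) dispersion term moves the barrier, counted from the reactant at its lowest located minimum, by 0.2 kcal/mol, which counts as about the same. Now the remaining levels, in the order you used above. Here, going from B3LYP-D3(BJ)/def2-SVP to M06-2X/6-31G(d)//B3LYP-D3(BJ)/def2-SVP, in electronic energy in the gas phase, raises the barrier, counted from the reactant at its lowest located minimum, by 5.4 kcal/mol. Then, going from B3LYP-D3(BJ)/def2-SVP to M06-2X/6-311+G(d,p)//B3LYP-D3(BJ)/def2-SVP, in electronic energy in the gas phase, raises the barrier, counted from the reactant at its lowest located minimum, by 3.8 kcal/mol. After that, going from B3LYP-D3(BJ)/def2-SVP to ωB97X-D/def2-SVP//B3LYP-D3(BJ)/def2-SVP, in electronic energy in the gas phase, raises the barrier, counted from the reactant at its lowest located minimum, by 5.8 kcal/mol. To close, going from B3LYP-D3(BJ)/def2-SVP to ωB97M-V/def2-TZVP//B3LYP-D3(BJ)/def2-SVP, in electronic energy in the gas phase, raises the barrier, counted from the reactant at its lowest located minimum, by 3.7 kcal/mol.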